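We begin with the bonds to be made and broken in `c1c(O)cc([C@@H]2NC(NC(=C2C(OCC2CCCCC2)=O)[C:4]#[CH:8])=O)cc1.[N:1](=[N+:2]=[N-:5])C1CCCCC1>>C1CCCC([n:1]2[n:2][n:5][c:4]([cH:8]2)C2=C([C@@H](NC(=O)N2)c2cc(ccc2)O)C(OCC2CCCCC2)=O)C1`. C8-N1 forms, C4-N5 forms, and nothing on the board breaks outright. Read left to right, the step is a cycloaddition of an azide to a terminal alkyne that gives the 1,4-triazole.

Let us read the partners slowly. In the substrate, C8 carries a hydrogen and is triple-bonded to C4, and C4 stands on a six-membered ring that holds two nitrogens. The neighbouring ring carbon carries the ester group, and the ring carbon beyond that one carries an aryl ring with a hydroxyl group. In the cyclohexyl azide, N1 carries the cyclohexyl group, N2 in the middle bears a formal positive charge, and N5 at the terminus bears a formal negative one. In the product, C4, C8, N1, N2 and N5 make up one ring, with the hydrogen on C8 and the cyclohexyl group on N1.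

We need one convention before we go on. Wiberg bond orders and charges are from GFN2-xTB. OrbMol v2 (a neural network potential) provided energies and structures. The potential was fitted to ωB97M-V/def2-TZVPD. A small network trained on like steps at the potential's target DFT level corrected geometries and energies alike.

How far apart are the atoms of the new bonds at the saddle point? C4-N5 at the saddle point, 2.24 Å, is longer than C8-N1, 2.06 Å. For comparison, the product has C8-N1 of length 1.34 Å at the product end of the path and a C4-N5 distance of 1.37 Å at the path's end. What bond orders do we find for this pair in the saddle-point picture? We have C8-N1 with a bond order of 0.29 at the saddle and C4-N5 with a bond order of 0.21.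

What about the bonds inside each partner, in that same picture? Here the calculation gives C8-C4 with a bond order of 2.52, N1-N2 with a bond order of 1.47 and N2-N5 with a bond order of 2.14.

Which partner gives charge to the other? The cyclohexyl azide has given up electron density at the saddle point, and the substrate has taken up electron density at the saddle point.

Now we turn to energies. For the climb, counting starts at the complex of both partners, with gas-phase electronic energy. How high is it? The two partners face a 21.4 kcal/mol barrier. A single arrangement and conformer of the partners was followed, and a lower one may exist.

And what of the product side? For the whole step, the calculation gives an energy change of -74.6 kcal/mol, between the two end minima. A hydrogen bond that is not drawn joins a hydrogen on nitrogen to N5 at the end.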